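Reading `Fc1cc(F)cc([C:4]#[CH:7])c1.C1CO[BH:5]O1>>Fc1cc(F)cc(/[CH:4]=[CH:7]/[B:5]2OCCO2)c1` from left to right, two bonds form, C7-B5 and C4-H5, and one breaks, B5-H5. The hydrogen H5 leaves boron for C4, the carbon that carries the ring with two fluorines, and boron takes the terminal carbon C7, which keeps its own hydrogen. C7-C4 stands as a triple bond on the left and as a double bond on the right. Boron stays in its five-membered ring with two oxygens and two methylene carbons, and that ring is untouched. As drawn, from left to right, this step is a hydroboration of an alkyne by a free monomeric borane, boron and hydrogen adding to one side over four centres.

The saddle point of this step and the minima on both sides were optimised at B3LYP-D3(BJ)/def2-SVP, and each other level here is a single point on those geometries. Three questions stay open. How high is the barrier at each level? What reaction energy does each level give? And by how much does each barrier stand apart from the one at the geometry's own level?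

Unless the sentence names something else, read every energy as electronic energy at B3LYP-D3(BJ)/def2-SVP in the gas phase and every barrier as measured from the separated molecules. For the saddle point as optimised, the calculation finds a barrier that comes to 33.3 kcal/mol above the separated molecules, in electronic energy at B3LYP-D3(BJ)/def2-SVP in the gas phase. The single points come next. The first of them yields a barrier that comes to 36.2 kcal/mol above the separated molecules, in electronic energy at M06-2X/6-311+G(d,p)//B3LYP-D3(BJ)/def2-SVP in the gas phase. The second brings a barrier that comes to 36.4 kcal/mol above the separated molecules, in electronic energy at M06-2X/def2-TZVP//B3LYP-D3(BJ)/def2-SVP in the gas phase. The third gives a barrier that comes to 26.7 kcal/mol above the separated molecules, in electronic energy at PBE0-D3(BJ)/def2-SVP//B3LYP-D3(BJ)/def2-SVP in the gas phase.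

Now the two ends of the step. For the optimised minima, the computed balance is a reaction energy of -54.8 kcal/mol between the separate, relaxed molecules of the two sides, in electronic energy at B3LYP-D3(BJ)/def2-SVP in the gas phase. The first single point yields a reaction energy of -50.2 kcal/mol between the separate, relaxed molecules of the two sides, in electronic energy at M06-2X/6-311+G(d,p)//B3LYP-D3(BJ)/def2-SVP in the gas phase. The second brings a reaction energy of -49.1 kcal/mol between the separate, relaxed molecules of the two sides, in electronic energy at M06-2X/def2-TZVP//B3LYP-D3(BJ)/def2-SVP in the gas phase. The third gives a reaction energy of -59.4 kcal/mol between the separate, relaxed molecules of the two sides, in electronic energy at PBE0-D3(BJ)/def2-SVP//B3LYP-D3(BJ)/def2-SVP in the gas phase.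

That leaves the distance between each single point and the geometry's own level, taken in the same order. To begin with, in electronic energy in the gas phase, the change from B3LYP-D3(BJ)/def2-SVP to M06-2X/6-311+G(d,p)//B3LYP-D3(BJ)/def2-SVP raises the barrier, counted from the separated molecules, by 2.9 kcal/mol. Next, in electronic energy in the gas phase, the change from B3LYP-D3(BJ)/def2-SVP to M06-2X/def2-TZVP//B3LYP-D3(BJ)/def2-SVP raises the barrier, counted from the separated molecules, by 3.1 kcal/mol. Finally, in electronic energy in the gas phase, the change from B3LYP-D3(BJ)/def2-SVP to PBE0-D3(BJ)/def2-SVP//B3LYP-D3(BJ)/def2-SVP lowers the barrier, counted from the separated molecules, by 6.6 kcal/mol.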